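Which bonds are made and which are broken in this step: `O=[c:3]1[o:4][n:1][c:7](-[c:5]2cccc(-c3ccc(Br)cc3)c2)[o:2]1>>O=[C:3]=[O:4].Brc1ccc(-c2ccc[c:5]([N:1]=[C:7]=[O:2])c2)cc1`?

Begin with the labels: C5-N1 is the one new bond, and C5-C7, N1-O4 and C3-O2 are the three that break. As drawn, from left to right, this step is a loss of carbon dioxide from a dioxazolone to an isocyanate (the Lossen type).

Now take each molecule in turn. The left side is one molecule, `O=[c:3]1[o:4][n:1][c:7](-[c:5]2cccc(-c3ccc(Br)cc3)c2)[o:2]1`, built on a five-membered ring of two oxygens, a nitrogen and two carbons. C3 is the ring carbon that carries a third oxygen, doubly bonded and outside the ring, and it stands between O2 and O4. C7 is the other ring carbon, and it carries the aryl group through C5. That aryl group is a benzene ring, and meta to C5 it bears a second benzene ring with a bromine para to the link between the two. The two breaks in the ring part C3 and O4 from N1, C7 and O2.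

On the right side stand two molecules. One is carbon dioxide, `O=[C:3]=[O:4]`, made of C3, O4 and the outer oxygen. O4-C3 rises to a double bond. The other is the isocyanate `[O:2]=[C:7]=[N:1][c:5]1cccc(-c2ccc(Br)cc2)c1`, whose nitrogen N1 is bonded to C5 and to C7. C7-O2 rises to a double bond.

The class is one in which one molecule becomes two; for both reaction energies the reactant side's energy is taken off the product side's: a difference between the separate, relaxed molecules of the two sides; the geometries, the harmonic frequencies and the energies all come from one level, B3LYP-D3(BJ)/def2-SVP in the gas phase. This step's reaction energy: -41.1 kcal/mol in electronic energy, -43.7 kcal/mol with zero-point energy; the correction is -2.6 kcal/mol. The correction is a change in zero-point energy, the energy that every vibration keeps even at absolute zero: two molecules made from one have fewer vibrations together than the one had. Across all classes, over 8,144 computed steps in which one molecule becomes two (none larger than 24 non-hydrogen atoms), around a median of -3.8 kcal/mol, four in five of the corrections lie from -5.0 kcal/mol to -2.4 kcal/mol; for a step whose class is not counted, that gives: electronic reaction energy less 3.8 kcal/mol, margin 1.4 kcal/mol. For the 256 steps counted in this class alone the correction has a median of -2.6 kcal/mol and spans -2.8 kcal/mol to -2.5 kcal/mol in four cases of five; the step told here stands inside that range. On a further step of the class the estimate of the reaction energy with zero-point energy is its electronic reaction energy less 2.6 kcal/mol, give or take 0.2 kcal/mol (how far that range reaches from its median); it is the correction's spread that the margin measures: how accurate the reaction energy is at this level is another matter. On this step the coarser rule gives -44.9 kcal/mol against -43.7 kcal/mol computed: 1.2 kcal/mol apart, inside the coarser rule's margin of 1.4 kcal/mol. With the class's median, -41.1 kcal/mol less 2.6 kcal/mol, the estimate for this step, -43.7 kcal/mol, meets the computed value to the tenth; here the class's rule comes nearer.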